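The first thought on seeing `CS(=O)(=O)n1[cH:5][cH:7][cH:6][cH:4]1.c1coc([CH:2]=[O:3])n1>>CS(=O)(=O)N1[C@@H:5]2[CH:7]=[CH:6][C@H:4]1[O:3][C@@H:2]2c1ncco1` concerns what each molecule offers: four ring carbons of the pyrrole, and the carbonyl group of the aldehyde on the oxazole. As drawn, from left to right, this step is a hetero-Diels-Alder reaction of a diene with a heterodienophile. Partner A is `CS(=O)(=O)n1[cH:5][cH:7][cH:6][cH:4]1`, which bears C4, C5, C6 and C7, and partner B is `[O:3]=[CH:2]c1ncco1`, which bears C2 and O3. As drawn, two bonds form, C5-C2 and C4-O3. C7-C6 rises to a double bond, C5-C7 and C6-C4 each drop to a single bond, and C2-O3 drops to a single bond. In the drawn product the ring nitrogen spans C4 and C5, the C7-C6 unit forms one bridge, and O3 with C2 forms the other. The reacting atoms form a ring of six atoms at the transition state, and the path in question is the exo one.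

The forecaster reasoned that the sulfonyl group on nitrogen would draw density out of the ring and allow the pyrrole to act as a diene at all. It reasoned that the ring carbons should still carry the nucleophilic character of a pyrrole at that position. The forecaster judged that the ring nitrogen and oxygen of the oxazole would make C2 distinctly electrophilic. From this the forecaster concluded that C5-C2 should be the shorter of the two new bonds at the saddle point. The forecaster argued that C4-O3 should stay the longer one, because a carbonyl oxygen would be a poor partner until charge had gathered on it.

The forecaster reasoned that the pyrrole would have to give up the stabilisation of its ring. It thought the carbonyl a weak partner even with the heteroaryl group attached, and it assumed that the gas phase would offer no polar stabilisation. The forecaster expected the saddle point to stand around the middle of the path, because the step would sacrifice that ring stabilisation and would not run strongly downhill.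

The structures come before the energies. The optimised saddle point has C5-C2 measuring 1.80 Å at the transition state; the forecast of 2.08 Å for C5-C2 is 0.28 Å longer than the calculated value. Beside that bond, the same structure has C4-O3 measuring 1.95 Å; the forecast of 2.30 Å for C4-O3 is 0.35 Å longer than the calculated value. The relaxed product, for comparison, has C5-C2 measuring 1.59 Å at the product end of the path and C4-O3 measuring 1.47 Å.

Lengths alone leave open how far the electrons have moved. For that question, charges are IAO charges and bond orders are Wiberg bond orders in the IAO basis, at B3LYP-D3(BJ)/def2-SVP. The two new bonds carry a bond order of 0.67 for C5-C2 at the transition state and a bond order of 0.44 for C4-O3. Within the former pyrrole ring the saddle point shows a bond order of 1.71 for C7-C6, a bond order of 1.11 for C5-C7 and a bond order of 1.17 for C6-C4. The carbonyl group has a bond order of 1.25 for C2-O3. C5-C2 has covered 73% of the way to its product bond order, and C4-O3 has covered 49% of the way to its product bond order. The two forming bonds have made 61% of their change in bond order on average. The blind forecast that the transition state would be central does not hold: the saddle point is late. C5-C2 is further along than C4-O3 at the transition state. The path runs in one stage, and the calculation assigns it a synchronicity of 0.81 at the transition state.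

Between the two molecules, partner A has given up 0.35 e of charge at the transition state, and partner B has taken up 0.35 e of charge at the transition state. The orbitals of the separate molecules belong beside this transfer of charge: the gap from the HOMO of partner A to the LUMO of partner B at B3LYP-D3(BJ)/def2-SVP, 4.1 eV, is smaller than the gap from the HOMO of partner B to the LUMO of partner A at B3LYP-D3(BJ)/def2-SVP, 7.3 eV.

Energies come last. Here the convention needs stating: unless something else is named, barriers are counted from the separated molecules and given in electronic energy with zero-point energy, in the gas phase, at ωB97M-V/def2-TZVP//B3LYP-D3(BJ)/def2-SVP. The step as a whole carries a reaction energy of 10.4 kcal/mol between the separate, relaxed molecules of the two sides, in electronic energy with zero-point energy at ωB97M-V/def2-TZVP//B3LYP-D3(BJ)/def2-SVP in the gas phase. The climb to the saddle point can be divided between the two partners and their contact: the 41.9 kcal/mol of electronic energy to distort partner A, the 28.8 kcal/mol of electronic energy to distort partner B and the electronic interaction energy of -46.6 kcal/mol between them add up to the barrier of 24.1 kcal/mol in electronic energy above the separated molecules at B3LYP-D3(BJ)/def2-SVP in the gas phase. Across the methods applied to the same geometries, keeping the structures of the saddle point and of the minima on both sides as B3LYP-D3(BJ)/def2-SVP gave them, the barrier in electronic energy with zero-point energy above the separated molecules in the gas phase is 25.9 kcal/mol at B3LYP-D3(BJ)/def2-SVP, 35.5 kcal/mol at B3LYP/6-31G(d), 32.0 kcal/mol at B3LYP-D3(BJ)/def2-TZVP, 28.5 kcal/mol at ωB97X-D/6-311+G(d,p) and 28.0 kcal/mol at ωB97M-V/def2-TZVP. The blind forecast of 27.0 kcal/mol for the barrier in electronic energy with zero-point energy above the separated molecules at ωB97M-V/def2-TZVP//B3LYP-D3(BJ)/def2-SVP in the gas phase lies 1.0 kcal/mol under the calculated value and counts as a hit.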